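The forecaster could see the drawn structures, the list of bonds that change, and nothing numerical. The reactant is `[H]/N=[C:1](/C)[C@H:4](N)[CH2:7][O:5]C`, and the two products are `N[CH:4]=[CH2:7]` and `[H]/N=[C:1](/C)[O:5]C`. Reading the drawings side by side, the imine carbon C1 is bonded to C4 in the reactant, C4 carries an amino group and is bonded to the methylene carbon C7, and C7 carries the methoxy oxygen O5. In the products, O5 sits on C1, while C4 and C7 make up a separate molecule that is drawn with a double bond between them. C1-O5 forms, C4-C1 breaks, C7-O5 breaks, and C4-C7 rises to a double bond. What was hidden from the forecaster was every energy, every distance at the saddle point and every bond order.

The forecaster reasoned that the imine carbon should be a willing acceptor for the lone pair on the oxygen. It reasoned that the amino group would act as a donor, supporting positive character at its carbon as the bond to the imine carbon loosens. The forecaster thought that such polarisation would bring the barrier down relative to an all-hydrocarbon shift of the same kind. It argued that a four-membered array with poor overlap would nonetheless be costly, and that the two breaking bonds would be only partly repaid by one forming bond and a partial pi bond. For the geometry, the forecaster expected the carbon-carbon bond to be stretched but not gone. It expected the breaking carbon-oxygen bond to be somewhat less advanced, since the oxygen would depart while its new bond was already forming. The forecaster judged that the bond orders would be roughly at the middle of their change, and it concluded that the transition state should be central.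

The RGD1 data set gives the saddle point and the energies: electronic energies at B3LYP-D3/TZVP in the gas phase, each side as the set optimised it, each molecule on its own. Ours, on the set's geometries, are the bond orders (Wiberg, IAO basis) and the IAO charges, at B3LYP-D3(BJ)/def2-SVP. The set assigned the saddle point to this reaction with a trained classifier, and it reports no path followed from it at a DFT level.

At the saddle point the reacting atoms C1, C4, C7 and O5 form a ring of four atoms. The geometry is taken bond by bond, beginning with the carbon-carbon bond that breaks. The optimised structure has C4-C1 at 1.90 Å at the transition state, with a bond order of 0.50 for C4-C1. On that distance, the forecast of 2.10 Å for C4-C1 was 0.20 Å too long. The methoxy oxygen is held between two carbons in this ring. On the methylene side the calculation finds C7-O5 at 1.92 Å. The forecast of 1.90 Å for C7-O5 was 0.02 Å too short, which counts as a hit. On the imine side the same structure shows C1-O5 at 1.70 Å, accompanied by a bond order of 0.57 for C1-O5. The fourth edge of the ring, between the two carbons that become the enamine, carries a bond order of 1.29 for C4-C7.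

The next question is how far each bond has changed in this one picture, as a share of its change between reactant and products. For the two bonds at oxygen: C7-O5 has made 58% of its change in bond order, and C1-O5 has made 55% of its change in bond order. A direct statement on this pair is available: C7-O5 and C1-O5 are about equally far along at the transition state. For the carbon-carbon bond, C4-C1 has made 48% of its change in bond order at the transition state. The forecast that C7-O5 would be less advanced than C4-C1 does not hold. Across the set, the three forming and breaking bonds have made 53% of their change in bond order on average. As to where the saddle point lies between the two sides, the blind forecast that the transition state would be central holds: the transition state is central.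

The energies come next. The fragmentation has a reaction energy that comes to 6.1 kcal/mol. For the back reaction, the data set yields a reverse barrier above the separate products that comes to 66.0 kcal/mol. In the forward direction the four-membered saddle point stands at a barrier above the reactant that comes to 72.1 kcal/mol. For this quantity, the blind forecast of 55.0 kcal/mol for the barrier was 17.1 kcal/mol too low.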